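`CC[N:7]=[N+:2]=[N-:4].C/[CH:9]=[CH:1]/[N+](=O)[O-]>>CC[N:7]1[N:2]=[N:4][C@H:1]([N+](=O)[O-])[C@H:9]1C`

`CC[N:7]=[N+:2]=[N-:4].C/[CH:9]=[CH:1]/C>>CC[N:7]1[N:2]=[N:4][C@@H:1](C)[C@@H:9]1C`

Read from left to right, both reactions drawn here are of one class: each is a 1,3-dipolar cycloaddition of an azide to an alkene.

The single change between the two structures sits on C1: the nitro member carries a nitro group there, and the methyl member carries a methyl group. Every other atom of the two drawings is shared. One molecule in each reaction is ethyl azide, a chain of three nitrogen atoms with the ethyl group on N7, a formal positive charge on the central N2 and a formal negative charge on the terminal N4. Its partner is an alkene with the double bond C9-C1 and a methyl group on C9: a nitropropene in the nitro member, a butene in the methyl member. In both reactions N7-C9 forms and N4-C1 forms, so the two ends of the azide join the two alkene carbons. N7-N2 drops to a single bond, C9-C1 drops to a single bond, and no connection between atoms is lost. The varied group thus stands directly on an atom that gains a bond. Each product is a triazoline, a five-membered ring running N7, N2, N4, C1, C9, with a double bond between N2 and N4 and a defined configuration at C1 and C9.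

Every barrier below is an electronic energy in the gas phase; either member's barrier starts from the separated molecules; the energies at both levels rest on the geometries optimised at B3LYP-D3(BJ)/def2-SVP; at 1.0 kcal/mol or less a gap counts as too close to call. At B3LYP/def2-SVP the calculation gives 17.0 kcal/mol for the nitro member and 21.9 kcal/mol for the methyl member, a gap of 4.9 kcal/mol with the nitro member as the lower. For the nitro member the barrier at B3LYP-D3(BJ)/def2-SVP is 9.1 kcal/mol, for the methyl member it is 14.7 kcal/mol; the nitro member's is the lower by 5.6 kcal/mol. The change from B3LYP/def2-SVP to B3LYP-D3(BJ)/def2-SVP moves the nitro member's barrier by -7.9 kcal/mol and the methyl member's by -7.2 kcal/mol; the methyl member's barrier less the nitro member's makes a gap of +4.9 kcal/mol before the change and of +5.6 kcal/mol after, a move of 0.7 kcal/mol. Taking the counted pairs of the class together, 490 pairs of 505 reactions, the sizes of the moves have these medians: 7.5 kcal/mol for a barrier, 0.6 kcal/mol for a gap; for eight of ten gaps the move is 1.3 kcal/mol or less; counted over the 267 pairs whose gap is called at B3LYP/def2-SVP: the same order at B3LYP-D3(BJ)/def2-SVP in 218, the other order in 1, too close to call in 48; the count holds this pair too. If a further pair of this class is in question, the gap at B3LYP/def2-SVP stands for the gap at B3LYP-D3(BJ)/def2-SVP, give or take 1.3 kcal/mol in eight cases of ten; a barrier by itself moves by 7.5 kcal/mol in the median, at least twice as far as a gap (0.6 kcal/mol); these numbers are on the change of level alone, not on how true either level is. For this pair the gap's move is 0.7 kcal/mol: within the 1.3 kcal/mol of eight in ten; the nitro member has the lower barrier at B3LYP/def2-SVP and at B3LYP-D3(BJ)/def2-SVP alike: the order holds.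

How often such an estimate holds was counted on some computed cases of the class; for further cases it may hold less often.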